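`Fc1ccccc1C1([S@H+:2][SiH2-:7])CC1>>Fc1ccccc1C1([S:2][SiH3:7])CC1`

`CC(C)(C)C1([S@@H+:2][SiH2-:7])CC1>>CC(C)(C)C1([S:2][SiH3:7])CC1`

The two reactions shown share their class: either one, taken from left to right as drawn, is a shift of a hydrogen from sulfur to silicon in the Lewis adduct of a silylene with a single thiol molecule, the second half of the insertion into the S-H bond, computed in the gas phase.

Same in both reactions: a cyclopropane ring of three carbons, one of which holds two substituents. One of those substituents is the sulfur S2, and S2 is bonded to the silicon Si7 on both sides of the arrow. Left-hand side, for the 2-fluorophenyl member and the tert-butyl member alike: S2 bears H2 and a formal positive charge, while Si7 bears two hydrogens and a formal negative charge. Right-hand side: no formal charges remain, S2 is bonded to the ring carbon and Si7 and nothing else, and Si7 bears three hydrogens, the former H2 being the new one. Bond changes, identical for both members: Si7-H2 forms, S2-H2 breaks. The one group changed is the second substituent on that ring carbon: a benzene ring with fluorine on the position next to the attachment point in the 2-fluorophenyl member, a tert-butyl group in the tert-butyl member. Its place is the same on each side of the arrow: on the carbon next to S2, not on an atom whose bonds change, two bonds from S2 and three from Si7.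

The four reaction energies are electronic energies, computed for the gas phase; lower means further towards the negative; at 1.0 kcal/mol or less apart, two reaction energies are too close to call; both reaction energies are defined alike: the difference between the reactant and the product, each at its lowest located minimum, with the left-hand side subtracted; the same structures, those optimised at B3LYP-D3(BJ)/def2-SVP, are used at both levels.

For the reaction energy at B3LYP-D3(BJ)/def2-SVP the calculation returns -43.5 kcal/mol for the 2-fluorophenyl member and -42.0 kcal/mol for the tert-butyl member, so that the 2-fluorophenyl member lies 1.5 kcal/mol lower.

Taken at ωB97M-V/def2-TZVP, the reaction energy is -44.4 kcal/mol in the 2-fluorophenyl member's case and -43.4 kcal/mol in the tert-butyl member's; with a difference of 1.0 kcal/mol no lower member is named.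

On paper, the tert-butyl member's reaction forwards and the 2-fluorophenyl member's backwards add up to an exchange, whose energy is the tert-butyl member's reaction energy less the 2-fluorophenyl member's.

Putting ωB97M-V/def2-TZVP in place of B3LYP-D3(BJ)/def2-SVP shifts the 2-fluorophenyl member's reaction energy by -0.9 kcal/mol and the tert-butyl member's by -1.4 kcal/mol: the difference goes from +1.5 kcal/mol to +1.0 kcal/mol, a change of 0.5 kcal/mol.

Within the class (123 counted pairs from 117 reactions), one reaction energy shifts by 1.4 kcal/mol and a pair's difference by 0.4 kcal/mol (median sizes); in eight pairs out of ten the difference changes by 0.7 kcal/mol at most; for the 60 pairs that can be ranked at B3LYP-D3(BJ)/def2-SVP, the ranking at ωB97M-V/def2-TZVP is the same in 49, reversed in none and too close to call in 11; this pair was itself counted for the class.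

If a pair is a new one of this class, take the difference as it stands at B3LYP-D3(BJ)/def2-SVP and use that value at ωB97M-V/def2-TZVP: eight pairs out of ten stay within 0.7 kcal/mol; the lower member stays the lower in 49 of 60 pairs that can be ranked; one reaction energy alone shifts by 1.4 kcal/mol in the median, at least double the 0.4 kcal/mol of a difference; the accuracy of either level is not what these counts test.

This pair: a change of 0.5 kcal/mol in the difference, within the 0.7 kcal/mol that covers eight pairs in ten; the ranking that can be given at B3LYP-D3(BJ)/def2-SVP, with the 2-fluorophenyl member lower, is too close to call at ωB97M-V/def2-TZVP.

How often such an estimate holds was counted on some computed cases of the class; for further cases it may hold less often.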